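The difluoromethyl member is `C[Si](C)(C)[C@:3]12[CH:4]=[CH:5][C@H:9]([O:7][C:11]1=O)[C:10](C(F)F)=[CH:6]2>>C[Si](C)(C)[c:3]1[cH:4][cH:5][cH:9][c:10](C(F)F)[cH:6]1.O=[C:11]=[O:7]`; the bromo member is `C[Si](C)(C)[C@:3]12[CH:4]=[CH:5][C@H:9]([O:7][C:11]1=O)[C:10](Br)=[CH:6]2>>C[Si](C)(C)[c:3]1[cH:4][cH:5][cH:9][c:10](Br)[cH:6]1.O=[C:11]=[O:7]`.

Taken from left to right as drawn, the one reaction is a retro-Diels-Alder loss of carbon dioxide from the bicyclic adduct of a 2-pyrone and an alkyne and so is the other.

The single change between the two structures is the group on C10: a difluoromethyl group in the difluoromethyl member, a bromine atom in the bromo member. The left-hand side of each reaction holds one molecule, a bicycle with bridgeheads C3 and C9. Three bridges of two atoms each link these bridgeheads: C4 and C5, doubly bonded; C6 and C10, doubly bonded; and the ester bridge of C11 and O7. C3 carries a trimethylsilyl group. The right-hand side holds two molecules: a benzene ring made of C3, C4, C5, C9, C10 and C6, and carbon dioxide, made of C11, O7 and the carbonyl oxygen.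

Two bonds are gone, C3-C11 and C9-O7, and no pair of atoms is newly joined. O7-C11 rises to a double bond. C3-C4, C3-C6, C5-C9 and C9-C10 gain double-bond character, and C4-C5 and C6-C10, drawn double on the left, are bonds of the benzene ring on the right.

The varied group stands on C10, an end of the ring bonds C9-C10 and C6-C10. On the left, C10 is next to C9, the carbon of the broken C9-O7, and C6 lies between C10 and C3, the carbon of the broken C3-C11. On the right, the group stands on the ring with C6 between it and the silyl-bearing C3.

The four numbers rest on the structures optimised at B3LYP-D3(BJ)/def2-SVP; gas phase and electronic energy are common to the four reaction energies; a difference of 1.0 kcal/mol or less is too close to call; above that, the lower reaction energy is the more negative or less positive one; either member's reaction energy is a difference between the separate, relaxed molecules of the two sides: right-hand side less left-hand side.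

The difluoromethyl member has a reaction energy of -46.8 kcal/mol at B3LYP-D3(BJ)/def2-SVP, the bromo member one of -47.9 kcal/mol: a difference of 1.1 kcal/mol, and the bromo member lies lower.

Taken at B3LYP-D3(BJ)/def2-TZVP, the reaction energy is -52.9 kcal/mol in the difluoromethyl member's case and -54.3 kcal/mol in the bromo member's: the bromo member is lower in reaction energy by 1.4 kcal/mol.

The difference, the bromo member's reaction energy less the difluoromethyl member's, is itself a reaction energy: that of a formal exchange, the bromo member's reaction run forwards and the difluoromethyl member's run backwards.

On going from B3LYP-D3(BJ)/def2-SVP to B3LYP-D3(BJ)/def2-TZVP the reaction energy of the difluoromethyl member shifts by -6.1 kcal/mol, the one of the bromo member by -6.4 kcal/mol; the difference was -1.1 kcal/mol and becomes -1.4 kcal/mol: a change of 0.3 kcal/mol.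

For 326 pairs from 245 reactions of the class, one reaction energy shifts by 5.4 kcal/mol and a pair's difference by 0.3 kcal/mol (median sizes); in eight pairs out of ten the difference changes by 0.5 kcal/mol at most; a lower member can be named at B3LYP-D3(BJ)/def2-SVP in 247 pairs: at B3LYP-D3(BJ)/def2-TZVP the same member is lower in 228, the other in none, and the call is too close in 19; that count includes this pair.

If the pair is a new one of this class, take the difference as it stands at B3LYP-D3(BJ)/def2-SVP and use that value at B3LYP-D3(BJ)/def2-TZVP: eight pairs out of ten stay within 0.5 kcal/mol; the lower member stays the lower in 228 of 247 pairs that can be ranked; the 0.3 kcal/mol of a difference compares with 5.4 kcal/mol for a reaction energy on its own: at least double; what is measured is the change of level, not the error of either level.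

In this pair the difference changes by 0.3 kcal/mol, within the rule's 0.5 kcal/mol; the ranking is the same both times: the bromo member lies lower at B3LYP-D3(BJ)/def2-SVP and at B3LYP-D3(BJ)/def2-TZVP.

How often such an estimate holds was counted on some computed cases of the class; for further cases it may hold less often.

With the geometries unchanged, a better level, ωB97M-V/def2-TZVP, gives reaction energies of -43.1 kcal/mol for the difluoromethyl member and -44.5 kcal/mol for the bromo member.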